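`C[C:4]1=[C:3](Br)[CH2:7][C:5](=O)[O:6][CH2:1]1`

Every member of this series is a lactone with a six-membered ring that holds one carbon-carbon double bond, C3=C4 in the labels used here. C4 carries a methyl group and C3 carries the group that varies. C4 is joined to the methylene carbon C1, which is bonded to the ring oxygen O6. C3 is joined to the methylene carbon C7, which is bonded to the carbonyl carbon C5, and the link between O6 and C5 closes the ring. The reaction, written out for the bromo member, is `C[C:4]1=[C:3](Br)[CH2:7][C:5](=O)[O:6][CH2:1]1>>C[C:4]([C:3](Br)=[CH2:7])=[CH2:1].O=[C:5]=[O:6]`: the ring gives up carbon dioxide and leaves the diene `[CH2:1]=[C:4](C)[C:3](=[CH2:7])Br`. C7-C5 breaks and C1-O6 breaks. C7-C3 rises to a double bond, C4-C1 rises to a double bond, C3-C4 drops to a single bond, and O6-C5 gains double-bond character.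

The six reactants are the bromo member `C[C:4]1=[C:3](Br)[CH2:7][C:5](=O)[O:6][CH2:1]1`, the fluoro member `C[C:4]1=[C:3](F)[CH2:7][C:5](=O)[O:6][CH2:1]1`, the 4-methoxyphenyl member `COc1ccc([C:3]2=[C:4](C)[CH2:1][O:6][C:5](=O)[CH2:7]2)cc1`, the trifluoromethyl member `C[C:4]1=[C:3](C(F)(F)F)[CH2:7][C:5](=O)[O:6][CH2:1]1`, the pentafluorophenyl member `C[C:4]1=[C:3](c2c(F)c(F)c(F)c(F)c2F)[CH2:7][C:5](=O)[O:6][CH2:1]1` and the 4-(trifluoromethyl)phenyl member `C[C:4]1=[C:3](c2ccc(C(F)(F)F)cc2)[CH2:7][C:5](=O)[O:6][CH2:1]1`. In the bromo and fluoro members a halogen atom sits directly on C3. In the trifluoromethyl member a carbon bearing three fluorine atoms sits there. The other three members carry a six-membered carbon ring on C3: the 4-methoxyphenyl ring has a methoxy group opposite the point of attachment, the 4-(trifluoromethyl)phenyl ring has a trifluoromethyl group in that place, and the pentafluorophenyl ring has fluorine on all five remaining ring carbons. C3 is bonded to C7, so each group sits one atom away from the breaking C7-C5 bond, while C1-O6 lies beyond C4 on the other side of the ring double bond.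

The forecaster reasoned that the carbon-oxygen bond would run ahead of the carbon-carbon bond. It reasoned that the forming carbon dioxide would carry partial negative charge and that the C1, C4, C3 fragment would carry partial positive charge. The forecaster pictured that fragment as allyl-cation-like, with one of its ends on C3. A group on C3 that feeds electron density into this charge should lower the barrier, and a group that withdraws density should raise it. The 4-methoxyphenyl group was thought to be the best donor, so it should come lowest. The forecaster expected that the 4-(trifluoromethyl)phenyl ring would conjugate with C3 less well and would come next. Bromine was expected to help through its lone pairs and to come third. Fluorine should donate lone-pair density too, but its inductive pull should partly cancel this and put it just above bromine. The pentafluorophenyl ring was expected to be twisted out of plane by its ortho fluorines and to be strongly withdrawing, and it should come next. The trifluoromethyl group should be purely withdrawing, and the forecaster expected that it would have the highest barrier.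

From here on, energies are given in electronic energy at ωB97M-V/def2-TZVP//B3LYP-D3(BJ)/def2-SVP in the gas phase, unless something else is named, and a barrier is counted from the reactant at its lowest located minimum. The blind forecast that the barriers would rise in the order the 4-methoxyphenyl member, the 4-(trifluoromethyl)phenyl member, the bromo member, the fluoro member, the pentafluorophenyl member and the trifluoromethyl member does not hold: in rising order of the barrier in electronic energy above the reactant at its lowest located minimum at ωB97M-V/def2-TZVP//B3LYP-D3(BJ)/def2-SVP in the gas phase: the 4-methoxyphenyl member, 42.8 kcal/mol, and the fluoro member, 43.4 kcal/mol, about the same; the 4-(trifluoromethyl)phenyl member, 44.8 kcal/mol; the bromo member, 46.8 kcal/mol; the pentafluorophenyl member, 49.3 kcal/mol, and the trifluoromethyl member, 50.1 kcal/mol, about the same. The calculation finds a range of 7.3 kcal/mol between the lowest and the highest value of the barrier in electronic energy above the reactant at its lowest located minimum at ωB97M-V/def2-TZVP//B3LYP-D3(BJ)/def2-SVP in the gas phase in the series. Next to it stands a range of 7.4 kcal/mol between the lowest and the highest value of the barrier in electronic energy above the reactant at its lowest located minimum at B3LYP-D3(BJ)/def2-SVP in the gas phase in the series.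

Now the reaction energies. Bromine on C3 goes with a reaction energy of 4.0 kcal/mol in electronic energy between the separate, relaxed molecules of the two sides at ωB97M-V/def2-TZVP//B3LYP-D3(BJ)/def2-SVP in the gas phase for the bromo member. Fluorine in that place comes with a reaction energy of 0.7 kcal/mol in electronic energy between the separate, relaxed molecules of the two sides at ωB97M-V/def2-TZVP//B3LYP-D3(BJ)/def2-SVP in the gas phase for the fluoro member. The computed step gives a reaction energy of 3.4 kcal/mol in electronic energy between the separate, relaxed molecules of the two sides at ωB97M-V/def2-TZVP//B3LYP-D3(BJ)/def2-SVP in the gas phase for the 4-methoxyphenyl member. Next stands a reaction energy of 1.7 kcal/mol in electronic energy between the separate, relaxed molecules of the two sides at ωB97M-V/def2-TZVP//B3LYP-D3(BJ)/def2-SVP in the gas phase for the trifluoromethyl member. The two remaining aryl rings give a reaction energy of 3.4 kcal/mol in electronic energy between the separate, relaxed molecules of the two sides at ωB97M-V/def2-TZVP//B3LYP-D3(BJ)/def2-SVP in the gas phase for the pentafluorophenyl member. Beside it stands a reaction energy of 2.5 kcal/mol in electronic energy between the separate, relaxed molecules of the two sides at ωB97M-V/def2-TZVP//B3LYP-D3(BJ)/def2-SVP in the gas phase for the 4-(trifluoromethyl)phenyl member. Across the series the barrier in electronic energy above the reactant at its lowest located minimum at ωB97M-V/def2-TZVP//B3LYP-D3(BJ)/def2-SVP in the gas phase shows no usable straight-line relation with the reaction energy in electronic energy between the separate, relaxed molecules of the two sides at ωB97M-V/def2-TZVP//B3LYP-D3(BJ)/def2-SVP in the gas phase.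

How far have the two breaking bonds come at the saddle point? The charges are IAO charges and the bond orders are of Wiberg's kind, in the IAO basis, at B3LYP-D3(BJ)/def2-SVP. The transition state is central in all six members. C1-O6 has made 71% of its change in bond order at the transition state of the bromo member, and C7-C5 has made 35% of its change in bond order. C1-O6 has made 74% of its change in bond order at the transition state of the 4-methoxyphenyl member, and C7-C5 has made 28% of its change in bond order. C1-O6 has made 68% of its change in bond order at the transition state of the trifluoromethyl member, and C7-C5 has made 39% of its change in bond order. At the transition state of the fluoro member, C1-O6 is further along than C7-C5; at the transition state of the pentafluorophenyl member, C1-O6 is further along than C7-C5; at the transition state of the 4-(trifluoromethyl)phenyl member, C1-O6 is further along than C7-C5.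

And the charge on C7 at the transition state? In rising order of the charge on C7 at the transition state: the fluoro member, -0.35 e; the bromo member, -0.32 e, and the 4-(trifluoromethyl)phenyl member, -0.31 e, and the 4-methoxyphenyl member, -0.31 e, and the pentafluorophenyl member, -0.31 e, and the trifluoromethyl member, -0.31 e, about the same.

The remaining quantity is a distance. The optimised structures show C1-O6 measuring 2.20 Å at the transition state of the bromo member, C1-O6 measuring 2.19 Å at the transition state of the fluoro member and C1-O6 measuring 2.28 Å at the transition state of the 4-methoxyphenyl member. The other three members show C1-O6 measuring 2.15 Å at the transition state of the trifluoromethyl member, C1-O6 measuring 2.21 Å at the transition state of the pentafluorophenyl member and C1-O6 measuring 2.25 Å at the transition state of the 4-(trifluoromethyl)phenyl member. Does the C1-O6 distance at the transition state go along with the barrier?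

Among the six members, in eight of the nine pairs that differ in both, the lower barrier in electronic energy above the reactant at its lowest located minimum at ωB97M-V/def2-TZVP//B3LYP-D3(BJ)/def2-SVP in the gas phase goes with the longer C1-O6 distance at the transition state, in the other one with the shorter; in four further pairs the barrier differs though that distance does not.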